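`C[Si](C)(C)[N:5]=[N+:8]=[N-:9].COC[C:4]#[CH:1]`

A trimethylsilyl group sits on N5 of the azide and a methoxymethyl group on C4 of the alkyne, as the labelled reaction shows: `C[Si](C)(C)[N:5]=[N+:8]=[N-:9].COC[C:4]#[CH:1]>>COC[c:4]1[n:9][n:8][n:5]([Si](C)(C)C)[cH:1]1`. As drawn, from left to right, this step is a 1,3-dipolar cycloaddition of an azide to an alkyne. On the left stands trimethylsilyl azide, an open chain of three nitrogen atoms, N5, N8 and N9, with a positive formal charge on N8 and a negative one on N9. Beside it stands methyl propargyl ether, an alkyne whose carbon atoms C1 and C4 are triply bonded; C1 bears a hydrogen atom. On the right stands a single molecule, a triazole whose five ring atoms run C4, N9, N8, N5, C1. Two bonds are new on the product side. N5-C1 joins the nitrogen atom bearing the trimethylsilyl group to the alkyne carbon bearing hydrogen. N9-C4 joins the negatively charged end of the azide chain to the alkyne carbon bearing the methoxymethyl group. The triple bond between C1 and C4 is gone, as are the two double bonds drawn along the azide chain and the formal charges on N8 and N9. Electronic energies in the gas phase are used throughout; a reaction energy is the difference between the separate, relaxed molecules of the two sides; the geometries come from B3LYP-D3(BJ)/def2-SVP and stay the same at both levels. This step's reaction energy reads -69.0 kcal/mol at B3LYP-D3(BJ)/def2-SVP and -60.7 kcal/mol at B3LYP-D3(BJ)/def2-TZVP, a shift of +8.3 kcal/mol. Within the class, over 427 counted steps, shifts run from +7.1 kcal/mol to +9.3 kcal/mol in eight cases of ten, with a median of +8.2 kcal/mol; among those counted, this step lies inside that span. As to a further step of the class, the class's rule gives its reaction energy at B3LYP-D3(BJ)/def2-TZVP as the one at B3LYP-D3(BJ)/def2-SVP plus 8.2 kcal/mol, with a margin of 1.1 kcal/mol, that span's farthest reach from its median; that margin is on the change of level alone. Worked on this step, -69.0 kcal/mol plus 8.2 kcal/mol makes -60.8 kcal/mol; at B3LYP-D3(BJ)/def2-TZVP the calculation gives -60.7 kcal/mol; 0.1 kcal/mol apart, inside the margin.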